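A: The forecaster saw the structures and the bonds that change, and it saw no number of the calculation. The step as drawn is `N1(C(Cn2nc(C(F)(F)F)[c:7](c2C)[F:6])=O)CCN(CC1)c1ccc(c(c1)OC)Cl.[n-:8]1cccc1>>c1cc(N2CCN(C(=O)Cn3c([c:7](c(n3)C(F)(F)F)-[n:8]3cccc3)C)CC2)cc(OC)c1Cl.[F-:6]`

B: What changes at the labelled atoms?

A: The step is an attack of an anion on a halogen-bearing aromatic carbon. C7-N8 forms and C7-F6 breaks. The pyrrolide brings N8, and F6 leaves as fluoride.

B: What did the forecaster make of C7?

A: It reasoned that C7 would be a poor electrophile. The forecaster thought the ring nitrogen lone pair would feed that carbon, and it thought that no strong acceptor could hold the negative charge. The forecaster judged that the trifluoromethyl group and the fluorine would give only modest help.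

B: And the two anions?

A: The forecaster reasoned that pyrrolide would be a weak nucleophile because its charge was delocalized over the ring. The forecaster thought that fluoride would be a poor leaving group in the gas phase, and it expected the step to be uphill or close to it. The forecaster assumed that the pyrrolide would rest in contacts with polarized sites, and that reaching C7 would cost those contacts. It expected all of this to push the barrier up.

B: What geometry did that suggest?

A: The forecaster reasoned that an unfavorable step should have a late transition state. It expected C7-N8 to be largely formed and C7-F6 to be clearly stretched.

B: Now the calculation. How high is the climb?

A: The source of both geometries and energies is the neural network potential OrbMol v2. Gas-phase free energy (Grimme's treatment of low modes, 1 atm and 298 K) is meant, counted from the complex of both partners. The climb comes out as a 23.9 kcal/mol barrier. The blind guess of 32.0 kcal/mol for the barrier turned out 8.1 kcal/mol too high. The start is one located arrangement of the partners, in one conformer, which need not be the lowest.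

B: And the energy of the whole step?

A: The step has a -4.5 kcal/mol reaction energy, between the minima at either end, with the products together as one complex. At this level and between these complexes, the step comes out downhill, against the guess that it would be uphill or close to it.

B: Then the transition state itself. Does charge move between the two reactants?

A: GFN2-xTB provided the Wiberg bond orders and the charges. The pyrrolide has given up electron density at the saddle point, and the substrate has taken up electron density at the saddle point.

B: What does the saddle point show for the incoming nitrogen?

A: The optimised structure has C7-N8 measuring 1.90 Å in the transition state. The forecast of 1.72 Å for C7-N8 lay 0.18 Å too short. The same structure carries a bond order of 0.41 for C7-N8.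

B: And in the product?

A: There the calculation finds C7-N8 measuring 1.40 Å at the product end of the path.

B: What about the fluorine?

A: In the reactant one finds C7-F6 measuring 1.33 Å at the start of the path. The saddle point has a bond order of 0.91 for C7-F6 in the transition state, along with C7-F6 measuring 1.38 Å in the transition state. The guess of 1.88 Å for C7-F6 came out 0.50 Å too long. The potential was fitted to ωB97M-V in def2-TZVPD. To match DFT on steps of this kind, the energy of the saddle point was lowered by three tenths of a kcal/mol.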